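What stands at the reactant end of the path, where every bond is still as drawn? Two molecules, and the whole step reads `COC[C:5](=[O:6])[CH:2]=[C:8]=[O:4].C[C:9](C(F)(F)F)=[O:10]>>COC[C:5]1=[CH:2][C:8](=[O:4])[O:10][C@@:9](C)(C(F)(F)F)[O:6]1`. As drawn, from left to right, this step is a [4+2] cycloaddition of an alpha-oxoketene with a carbonyl compound to a 1,3-dioxin-4-one.

What is the molecule on the left? It is an open chain that holds a ketene unit: C2 carries one hydrogen and has a double bond to C8, and C8 has a double bond to O4. C2 is joined by a single bond to C5, and C5 is a ketone carbon with its double bond to O6. The atoms O6, C5, C2 and C8 stand in one unbroken chain, with a double bond at each end of it.

Which groups sit on those atoms? C5 bears a methoxymethyl group: a methylene carbon joined to C5, with the oxygen of the methoxy group on its other side. C2 bears its hydrogen alone. C8 bears nothing beyond C2 and O4.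

What is the partner? It is trifluoroacetone. C9 is its carbonyl carbon, with a double bond to O10, and C9 bears a methyl group and a trifluoromethyl group. C9 carries no hydrogen.

Which new bonds are made? Two bonds form. O6-C9 joins the ketone oxygen of the chain to the carbonyl carbon of the partner. C8-O10 joins the ketene carbon of the chain to the carbonyl oxygen of the partner. No bond breaks outright.

What becomes of the old bonds? C5-C2 rises to a double bond. O6-C5 drops to a single bond. C2-C8 drops to a single bond. C9-O10 drops to a single bond.

What stands at the product end? The product holds a six-membered ring. Going round it, one meets C5, C2, C8, O10, C9 and O6, and O6 is joined back to C5. C5 keeps its methoxymethyl group and now has its double bond to C2. C8 carries O4 as a carbonyl oxygen. C9 now bears O6, O10, the methyl group and the trifluoromethyl group, four different groups, and it is a stereocentre with the configuration as drawn.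

How far a bond has come means the share that it has made of its change in Wiberg bond order between the path's two ends; energies are electronic, at B3LYP-D3(BJ)/def2-SVP, in the gas phase, counted from the complex of the two partners. The step has a barrier of 4.9 kcal/mol and a reaction energy of -21.5 kcal/mol. The saddle point has O6-C9 at 2.02 Å (bond order 0.27) and C8-O10 at 2.03 Å (bond order 0.24). On the mean the two forming bonds have come 26% of their way at the saddle point; the 136 steps of its class computed alike show a median of 24%, eight of ten between 19% and 32%: this step lies inside that span. Of these steps the half with a reaction energy of -22.6 kcal/mol or under has its saddle points at a median of 22%, the other half at 27%: in this class the bonds have come less far at the saddle points of the more downhill steps; this step is of the less downhill half. Three classes computed alike, in the order of their median reaction energies, each with that median and with the median of how far the bonds have come at its saddle points: 239 steps of the kind a loss of carbon dioxide from a dioxazolone to an isocyanate (the Lossen type): -46.1 kcal/mol, 45%; this step's own class, 136 steps: -22.6 kcal/mol, 24%; 386 steps of the kind a cheletropic loss of carbon monoxide from a cyclic ketone to a diene: +28.9 kcal/mol, 58%. Eight of ten or more of the steps of this step's class keep within 8 points of its median; allow for as much on a next step of the class; less far the more downhill that next step is.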